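The groups at the reacting atoms can be read straight off the drawing: `[CH2:5]=[N+:6]=[N-:8].C/[CH:7]=[N:4]/c1ccc([N+](=O)[O-])cc1>>C[C@H:7]1[CH2:5][N:6]=[N:8][N:4]1c1ccc([N+](=O)[O-])cc1`. The step drawn here, read from left to right, is a 1,3-dipolar cycloaddition of a diazo compound to an imine. The diazo compound on the left is diazomethane, the parent of its family: a chain of C5, N6 and N8, with two hydrogens on C5 and no substituent at all on the terminal atom N8. N6 is drawn with a positive formal charge and N8 with a negative one. The imine on the left is drawn as the E isomer. Its carbon, C7, carries a methyl group and one hydrogen, and its nitrogen, N4, carries a para-nitrophenyl group, a benzene ring with a nitro group opposite the point of attachment. On the right stands one molecule, a five-membered ring of two carbons and three nitrogens in a row. Two bonds form. C5-C7 forms between the methylene carbon of the diazo compound and the imine carbon, and N8-N4 forms between the terminal nitrogen of the diazo compound and the imine nitrogen. C5-N6 drops to a single bond. C7-N4 drops to a single bond as well. N6 and N8 carry no formal charge in the product. The methyl group on C7 now stands on a ring carbon, a stereocentre drawn as one enantiomer, and the para-nitrophenyl group on N4 now stands on a ring nitrogen. Throughout this class two molecules become one; the level is B3LYP-D3(BJ)/def2-SVP in the gas phase, for geometries and harmonic frequencies too; a reaction energy here is the product side's energy less the reactant side's, taken between the separate, relaxed molecules of the two sides. This step has an electronic reaction energy of -27.5 kcal/mol; with zero-point energy it stands at -21.6 kcal/mol: a correction of +5.9 kcal/mol. The correction is a change in zero-point energy, the energy that every vibration keeps even at absolute zero: where two molecules join, part of their translation and rotation turns into new vibrations, which add to the product side's zero-point energy. Across all classes, over 22,029 computed steps in which two molecules become one (none larger than 28 non-hydrogen atoms), the correction has a median of +4.5 kcal/mol, and four in five lie between +3.4 kcal/mol and +5.6 kcal/mol; without a class to go by, the estimate is the electronic reaction energy plus 4.5 kcal/mol, give or take 1.1 kcal/mol. That count is mostly of cycloadditions, though, and a whole class of any kind can lie outside its margin. Narrowed to this class (68 counted steps) the median correction is +4.9 kcal/mol and four in five fall between +4.3 kcal/mol and +5.5 kcal/mol; this step's own correction lies over that range. The reaction energy with zero-point energy of a further step of this class is estimated by its electronic reaction energy plus 4.9 kcal/mol, the margin being 0.6 kcal/mol, as far as that range reaches from the median; the two margins come from how far the corrections scatter; the error of the level itself is in neither. The coarser rule, worked on this step, gives -23.0 kcal/mol where the calculation has -21.6 kcal/mol: 1.4 kcal/mol apart, outside the coarser rule's margin of 1.1 kcal/mol. By the class's rule the estimate is -27.5 kcal/mol plus 4.9 kcal/mol, or -22.6 kcal/mol: a gap of 1.0 kcal/mol to the computed -21.6 kcal/mol, outside that rule's margin of 0.6 kcal/mol; here the class's rule comes nearer.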